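Student: How high is the barrier for this step, and what does its transition state look like?

Tutor: Seeing `CC(C)(C)[N+:5](=[CH2:2])[O-:6].CC(=O)O[CH:1]=[CH2:4]>>CC(=O)O[C@H:1]1[O:6][N:5](C(C)(C)C)[CH2:2][CH2:4]1`, the forecaster reasoned that the acetoxy group on C1 would polarize the double bond. As drawn, from left to right, this step is a 1,3-dipolar cycloaddition of a nitrone to an alkene. Partner A is `[CH2:2]=[N+:5]([O-:6])C(C)(C)C`, which bears C2, N5 and O6, and partner B is `[CH2:4]=[CH:1]OC(C)=O`, which bears C1 and C4.

Let us read the drawing together before going on. C1 carries the acetoxy group, and C4 is the bare methylene end of the double bond. C2 is the nitrone carbon, N5 carries the tert-butyl group, and O6 is the oxygen. On the left, N5 has a formal positive charge and O6 a formal negative one. Two bonds form, C2-C4 and O6-C1, and a five-membered ring closes through C1, O6, N5, C2 and C4. C2-N5 drops to a single bond, and so does C4-C1.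

From that polarization the forecaster inferred that C4 would reach for the electrophilic carbon C2. It reasoned that the polarization would leave C2-C4 more developed than O6-C1 at the transition state. The forecaster thought that C1 would be stabilized by its oxygen substituent. The forecaster thought that the nitrone oxygen would be the less reactive end toward such an alkene. It concluded that the carbon-oxygen distance would be clearly longer than the carbon-carbon distance. The forecaster judged that the complex of the two partners would add some binding that must be paid back on the climb. The forecaster concluded that the transition state would be central.

Now to the computed structures, and to the distances at the saddle point. Start with the new carbon-carbon contact, where the calculation has a C2-C4 distance of 2.12 Å at the transition state. The forecast of 2.20 Å for C2-C4 turned out 0.08 Å too long, which counts as a hit. Next comes a C2-C4 distance of 1.53 Å at the product end of the path.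

Turn next to the oxygen end of the ring, which shows an O6-C1 distance of 2.15 Å at the transition state. The forecast of 2.40 Å for O6-C1 turned out 0.25 Å too long. Then comes an O6-C1 distance of 1.39 Å at the product end of the path.

Distances are one way of looking at this structure, and here is a second. By bond order is meant the Wiberg bond order in the IAO basis, by charge the IAO charge, at B3LYP-D3(BJ)/def2-SVP. At the saddle point, the bond order of C2-C4 at the transition state, 0.43, is larger than that of O6-C1, 0.32. The ring's other bonds show a bond order of 1.37 for C2-N5 at the transition state, a bond order of 1.48 for C4-C1 and a bond order of 1.21 for N5-O6. C2-C4 stands at 43% of its change in bond order, and O6-C1 stands at 31% of its change in bond order. The two forming bonds have made 37% of their change in bond order on average. Along the path the bonds change in one stage. The blind forecast that the transition state would be central does not hold: the transition state is early.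

That leaves the energies, which were your first question. Here the level is ωB97M-V/def2-TZVP//B3LYP-D3(BJ)/def2-SVP in the gas phase, energies are told in electronic energy and a barrier is measured from the complex of the two partners, save where something else is named. The whole step comes with a -31.2 kcal/mol reaction energy at ωB97M-V/def2-TZVP//B3LYP-D3(BJ)/def2-SVP in the gas phase, in electronic energy, between the minima at the two ends of the path. What does it cost to bring each partner into its shape at the saddle point? The electronic distortion energy of partner B at B3LYP-D3(BJ)/def2-SVP in the gas phase, 8.2 kcal/mol, is smaller than that of partner A, 13.4 kcal/mol. Once distorted, the two partners meet with an electronic interaction energy of -16.4 kcal/mol between the two distorted partners at the transition state at B3LYP-D3(BJ)/def2-SVP in the gas phase.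

Finally, the climb itself. Keeping the structures of the saddle point and of the minima on both sides as B3LYP-D3(BJ)/def2-SVP gave them, the barrier in electronic energy above the complex of the two partners in the gas phase is 16.1 kcal/mol at B3LYP-D3(BJ)/def2-SVP, 17.4 kcal/mol at B3LYP-D3(BJ)/def2-TZVP, 18.8 kcal/mol at M06-2X/def2-TZVP, 17.8 kcal/mol at ωB97X-D/def2-SVP and 18.1 kcal/mol at ωB97M-V/def2-TZVP. The blind forecast of 17.0 kcal/mol for the barrier in electronic energy above the complex of the two partners at ωB97M-V/def2-TZVP//B3LYP-D3(BJ)/def2-SVP in the gas phase turned out 1.1 kcal/mol too low, which counts as a hit.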